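Let us put the reactant on the board, `C[C:2](C)=[CH:9]/[C:6](O)=[CH:1]/N`, and read off what sits where. C2 is one end of the diene and carries two methyl groups. C9 is its neighbour and bears only a hydrogen. C6 holds the hydroxyl group, and C1, the other end, holds the amino group. The product is `C[C:2]1(C)[CH:9]=[C:6](O)[CH:1]1N`, a ring of four carbons.

The drawn structures tell us which bonds have to move. C2-C1 forms and closes the ring. C2-C9 drops to a single bond. C6-C1 drops to a single bond as well. C6-C9 rises to a double bond, now inside the ring. The four reacting atoms are the four ring atoms, and no atom enters or leaves.

What would one expect from these structures alone? The forecaster reasoned that the new bond would grow while the double bonds rearrange. It thought that no intermediate was plausible, so it expected a single event with one transition state. The forecaster argued that building a small ring out of an open diene should cost energy. It reasoned that such a costly closure should put the transition state late, with the ring largely made there. On the height of the barrier, the forecaster thought that the two methyl groups on C2 would raise it somewhat. It held that the amino and hydroxyl groups could bring it down a little, so it expected a value close to that of an unsubstituted diene closure.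

Now we walk the path, and we need our conventions on the board: barriers are counted from the minimum at the reactant end of the path; unless something else is named they are given in electronic energy, in the gas phase, at B3LYP-D3(BJ)/def2-SVP. For the bonds, bond orders are Wiberg bond orders in the IAO basis and charges are IAO charges.

We begin near the reactant end and look at the distance between the two diene ends. The calculation gives that at 23% of the stretch of the path in which the bonds change the electronic energy at B3LYP-D3(BJ)/def2-SVP in the gas phase is 30.6 kcal/mol above the minimum at the reactant end of the path, with C2-C1 at 2.45 Å (bond order 0.20).

Next we ask where the top lies. The calculation says that the transition state lies at 49% of the stretch of the path in which the bonds change. On that question of position, the blind forecast that the transition state would be late does not hold: judged by how far the bond changes have come, the transition state is central.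

How high is the top? For the climb the calculation gives a barrier of 36.9 kcal/mol in electronic energy above the minimum at the reactant end of the path at B3LYP-D3(BJ)/def2-SVP in the gas phase. On the same geometries, the second method gives a barrier of 38.1 kcal/mol in electronic energy above the minimum at the reactant end of the path at ωB97M-V/def2-TZVP//B3LYP-D3(BJ)/def2-SVP in the gas phase. As for the height, the blind forecast of 39.0 kcal/mol for the barrier in electronic energy above the minimum at the reactant end of the path at B3LYP-D3(BJ)/def2-SVP in the gas phase came out 2.1 kcal/mol too high.

Beyond the top we keep our eyes on the same pair of carbons, C2 and C1, and on the energy that goes with them. The calculation gives that at 74% of the stretch of the path in which the bonds change the electronic energy at B3LYP-D3(BJ)/def2-SVP in the gas phase is 29.9 kcal/mol above the minimum at the reactant end of the path, with C2-C1 at 1.89 Å (bond order 0.74).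

What remains is the shape of the whole path between its two ends. On that, the blind forecast that the path would run in one stage holds: the path runs in one stage.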